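The question is how high the barrier of the step `COC(=O)[c:1]1[n:11][n:3][cH:7][n:2][n:9]1.COB(OC)[C:10]#[CH:4]>>COB(OC)[C:10]1=[CH:4][C@@:1]2(C(=O)OC)[N:11]=[N:3][C@@H:7]1[N:2]=[N:9]2` stands, and what its transition state looks like.

The forecaster saw the structures, the bonds that change, the level and the medium; it saw no number of the calculation. As drawn, from left to right, this step is a Diels-Alder reaction of an azine with an alkyne. Partner A is `COC(=O)[c:1]1[n:11][n:3][cH:7][n:2][n:9]1`, which bears C1, N2, N3, C7, N9 and N11, and partner B is `[CH:4]#[C:10]B(OC)OC`, which bears C4 and C10. In partner A, C1 carries the ester group, C7 carries a hydrogen, and four nitrogen atoms complete the six-membered ring. In partner B, C10 carries the dimethoxyboron group and C4 carries a hydrogen. Two bonds form, C1-C4 and C7-C10. As drawn, C1-N9, C1-N11, N2-C7 and N3-C7 drop to single bonds, N9-N2 and N11-N3 rise to double bonds, and C4-C10 is a double bond in the product.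

The forecaster reasoned that an alkyne would be a poorer partner than an alkene here. It reasoned that one ester group would offer limited activation of the ring. It thought that the boron group would dampen the nucleophilicity of the alkyne further. It expected an entropic penalty for a bimolecular addition in the gas phase. The forecaster concluded that all of these would push the barrier up. For the geometry, the forecaster reasoned, mistakenly, that the ester group would make C1 the more electrophilic ring carbon; a π acceptor has that effect on the far carbon, here C7. It reasoned, probably also mistakenly, that the boron group would draw density from C10 and leave the larger lobe of the occupied alkyne orbital on C4; as a π acceptor, boron draws density mainly from the far carbon, C4. It expected C1-C4 to be shorter than C7-C10 at the saddle point. It pictured a central transition state.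

Now the path itself. The path runs in one stage. The saddle point carries a single imaginary frequency of 444i cm-1. The optimised structure has a C1-C4 distance of 2.07 Å at the transition state, and the forecast of 2.20 Å for C1-C4 proved 0.13 Å too long, which counts as a hit. At the other pair of carbons, the computed geometry has a C7-C10 distance of 2.26 Å; here the forecast of 2.42 Å for C7-C10 proved 0.16 Å too long. The product structure closes these contacts with a C1-C4 distance of 1.48 Å at the product end of the path and a C7-C10 distance of 1.50 Å.

Bond orders are Wiberg bond orders in the IAO basis and charges are IAO charges. How far have the bonds come at the saddle point? The calculation has a C1-C4 bond order of 0.37 at the transition state and a C7-C10 bond order of 0.28. Within the ring stand an N9-N2 bond order of 1.60 and an N11-N3 bond order of 1.58. The two forming bonds have made 32% of their change in bond order on average. The blind forecast that the transition state would be central does not hold: the saddle point is early.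

What do the orbitals and the charges show? The gap from the HOMO of partner B to the LUMO of partner A at B3LYP-D3(BJ)/def2-SVP, 4.4 eV, is smaller than the gap from the HOMO of partner A to the LUMO of partner B at B3LYP-D3(BJ)/def2-SVP, 6.4 eV. At the saddle point, partner A has taken up 0.11 e of charge at the transition state, and partner B has given up 0.11 e of charge at the transition state.

Energy is the remaining question. What follows is free energy (low modes after Grimme, 1 M) at B3LYP-D3(BJ)/def2-SVP in the gas phase, with each barrier counted from the separated molecules, wherever nothing else is named. The 23.2 kcal/mol of electronic energy to distort partner A, the 6.7 kcal/mol of electronic energy to distort partner B and the electronic interaction energy of -22.5 kcal/mol between them add up to the barrier of 7.4 kcal/mol in electronic energy above the separated molecules at B3LYP-D3(BJ)/def2-SVP in the gas phase. A change of basis set on the same structures gives a 24.7 kcal/mol barrier in free energy (low modes after Grimme, 1 M) above the separated molecules at B3LYP-D3(BJ)/def2-TZVP//B3LYP-D3(BJ)/def2-SVP in the gas phase. A change of functional gives a 24.7 kcal/mol barrier in free energy (low modes after Grimme, 1 M) above the separated molecules at ωB97X-D/def2-SVP//B3LYP-D3(BJ)/def2-SVP in the gas phase. The step as a whole comes with a reaction energy of -26.0 kcal/mol in free energy (low modes after Grimme, 1 M) between the separate, relaxed molecules of the two sides at B3LYP-D3(BJ)/def2-SVP in the gas phase. The answer to the question of height is a 21.0 kcal/mol barrier in free energy (low modes after Grimme, 1 M) above the separated molecules at B3LYP-D3(BJ)/def2-SVP in the gas phase. The blind forecast of 27.0 kcal/mol for the barrier in free energy (low modes after Grimme, 1 M) above the separated molecules at B3LYP-D3(BJ)/def2-SVP in the gas phase proved 6.0 kcal/mol too high.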